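`C[CH:4]=[O:3].O=[N:7][CH3:6]`

Let us put the bonds on the board. C4-C6 forms, O3-N7 forms, and C6-N7 breaks. The fourth entry is C4-O3, drawn double in the aldehyde and single in the product, so it drops to a single bond.

Now the molecules that carry these atoms. One partner is acetaldehyde, `C[CH:4]=[O:3]`, where C4 is the carbonyl carbon and O3 its oxygen. The other partner is nitrosomethane, `O=[N:7][CH3:6]`, where the methyl carbon C6 is attached to the nitroso nitrogen N7. The product is `C[CH:4]([O:3][N:7]=O)[CH3:6]`. We read off its connectivity: the methyl carbon C6 now sits on C4, and N7, still carrying its own oxygen, now sits on O3. The methyl group has left nitrogen for carbon, and the carbonyl oxygen has picked up the nitroso unit. The whole change is `C[CH:4]=[O:3].O=[N:7][CH3:6]>>C[CH:4]([O:3][N:7]=O)[CH3:6]`.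

If we trace the reacting atoms around, C4, O3, N7, C6 and back to C4, they close a ring of four atoms at the transition state.

What do we want to know? How high is the climb? Where on the path does the transition state lie? How far has each of the three bonds come there? And does the path run in one stage or in several?

We need conventions for what we write next. For the energies, the level is B3LYP-D3(BJ)/def2-SVP in the gas phase and the energies are given in electronic energy, unless something else is named; a barrier is counted from the complex of the two partners. For the bonds, by bond order is meant the Wiberg bond order in the IAO basis, by charge the IAO charge.

We walk from the reactant end. On the way up we look at the methyl carbon C6, which is attached to N7 and faces C4, and at the gap from O3 to N7: at 25% of the stretch of the path in which the bonds change the electronic energy at B3LYP-D3(BJ)/def2-SVP in the gas phase is 41.6 kcal/mol above the complex of the two partners, with C4-C6 at 2.46 Å (bond order 0.09), O3-N7 at 2.11 Å (0.13), C6-N7 at 1.97 Å (0.70).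

Next we want the top itself. In the calculation, the transition state comes at 44% of the stretch of the path in which the bonds change. Let us look at the same three distances there, with the four reacting atoms in their ring: at 44% of the stretch of the path in which the bonds change the electronic energy at B3LYP-D3(BJ)/def2-SVP in the gas phase is 52.3 kcal/mol above the complex of the two partners, with C4-C6 at 2.15 Å (bond order 0.40), O3-N7 at 1.91 Å (0.38), C6-N7 at 2.16 Å (0.40). As for the character of this saddle point, judged by how far the bond changes have come, the transition state is central.

How do the three bonds stand relative to each other at that place? For the breaking bond against the new carbon-carbon bond, C6-N7 is further along than C4-C6 at the transition state. Against the new oxygen-nitrogen bond, at the transition state, C6-N7 is further along than O3-N7.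

We can also ask where each bond passes its own midpoint. For the bond that breaks, C6-N7 reaches half of its change at 38% of the stretch of the path in which the bonds change. For the two that form, C4-C6 reaches half of its change at 48% of that stretch, and O3-N7 reaches half of its change at 55% of that stretch.

Is there any resting place along the way? The computed profile says that the path has a single stage.

Now the height. The path's own top gives a barrier in electronic energy above the complex of the two partners at B3LYP-D3(BJ)/def2-SVP in the gas phase that comes to 52.3 kcal/mol. A single-point energy on the same geometries yields a barrier in electronic energy above the complex of the two partners at ωB97M-V/def2-TZVP//B3LYP-D3(BJ)/def2-SVP in the gas phase that comes to 57.9 kcal/mol.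

What remains is the product end, where we check the methyl carbon on C4, the nitroso nitrogen on O3, and the distance from C6 to its former partner N7: at 99% of the stretch of the path in which the bonds change the electronic energy at B3LYP-D3(BJ)/def2-SVP in the gas phase is 6.8 kcal/mol above the complex of the two partners, with C4-C6 at 1.53 Å (bond order 1.01), O3-N7 at 1.45 Å (0.95), C6-N7 at 2.68 Å (0.01).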